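In `COC[N+:4]([B-:5](Cl)(Cl)[CH2:1][CH:9]=[CH2:3])=[CH2:2]>>COC[N:4]([B:5](Cl)Cl)[CH2:2][CH2:3][CH:9]=[CH2:1]`, the left side holds boron B5 with two chlorine atoms, the allyl group attached through C1, and nitrogen N4. N4 carries a methoxymethyl group and a double bond to the methylene end C2. The formal positive charge stands on N4 and the formal negative charge on B5. Along the allyl chain, C1 is joined to C9, and C9 has a double bond to the terminal carbon C3. Reading the right side, C3-C2 forms and C1-B5 breaks. C3-C9 drops to a single bond, C9-C1 rises to a double bond, and N4-C2 drops to a single bond. The step drawn here, read from left to right, is a transfer of the allyl group from boron to the imine carbon within the adduct of an allylborane with an imine, over a ring of six, giving an aminoborane. At the saddle point the reacting atoms form a ring of six atoms, in a boat.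

How high is that saddle point, and what does the figure become when the kind of energy or the level of theory is changed? Unless something else is named, barriers are counted from the reactant at its lowest located minimum and given in electronic energy, in the gas phase, at ωB97M-V/def2-TZVP//B3LYP-D3(BJ)/def2-SVP. On that convention the calculation gives a barrier that comes to 16.6 kcal/mol above the reactant at its lowest located minimum, in electronic energy at ωB97M-V/def2-TZVP//B3LYP-D3(BJ)/def2-SVP in the gas phase. With zero-point energy, the same saddle point has a barrier that comes to 16.6 kcal/mol above the reactant at its lowest located minimum, in electronic energy with zero-point energy at ωB97M-V/def2-TZVP//B3LYP-D3(BJ)/def2-SVP in the gas phase. Enthalpy brings a barrier that comes to 15.9 kcal/mol above the reactant at its lowest located minimum, in enthalpy at ωB97M-V/def2-TZVP//B3LYP-D3(BJ)/def2-SVP in the gas phase. The harmonic free energy brings a barrier that comes to 17.9 kcal/mol above the reactant at its lowest located minimum, in free energy (harmonic, 1 atm) at ωB97M-V/def2-TZVP//B3LYP-D3(BJ)/def2-SVP in the gas phase. As a shift, the barrier, counted from the reactant at its lowest located minimum, rises by 1.3 kcal/mol when free energy (harmonic, 1 atm) takes the place of electronic energy at B3LYP-D3(BJ)/def2-SVP in the gas phase. A change of standard state leads to a barrier that comes to 17.9 kcal/mol above the reactant at its lowest located minimum, in free energy (harmonic, 1 M) at ωB97M-V/def2-TZVP//B3LYP-D3(BJ)/def2-SVP in the gas phase.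

The treatment of low modes after Grimme places each vibration's entropy between that of a harmonic oscillator and that of a free rotor, nearer the rotor the softer the vibration, and it leaves zero-point energy and enthalpy harmonic. This treatment yields a barrier that comes to 17.5 kcal/mol above the reactant at its lowest located minimum, in free energy (low modes after Grimme, 1 atm) at ωB97M-V/def2-TZVP//B3LYP-D3(BJ)/def2-SVP in the gas phase. With the other standard state, the calculation arrives at a barrier that comes to 17.5 kcal/mol above the reactant at its lowest located minimum, in free energy (low modes after Grimme, 1 M) at ωB97M-V/def2-TZVP//B3LYP-D3(BJ)/def2-SVP in the gas phase.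

What happens when the geometries stay the same and the level of theory is exchanged? Side by side, the barrier in electronic energy above the reactant at its lowest located minimum in the gas phase, always with the saddle point and the minima on both sides as optimised at B3LYP-D3(BJ)/def2-SVP, comes to 13.1 kcal/mol at B3LYP-D3(BJ)/def2-SVP, 14.3 kcal/mol at B3LYP/6-31G(d), 12.7 kcal/mol at B3LYP-D3(BJ)/6-31G(d), 16.1 kcal/mol at M06-2X/def2-TZVP and 16.6 kcal/mol at ωB97M-V/def2-TZVP. Taking the shifts one at a time, going from B3LYP-D3(BJ)/def2-SVP to B3LYP/6-31G(d)//B3LYP-D3(BJ)/def2-SVP, in electronic energy in the gas phase, raises the barrier, counted from the reactant at its lowest located minimum, by 1.2 kcal/mol. In the next comparison, going from B3LYP-D3(BJ)/def2-SVP to B3LYP-D3(BJ)/6-31G(d)//B3LYP-D3(BJ)/def2-SVP, in electronic energy in the gas phase, moves the barrier, counted from the reactant at its lowest located minimum, by 0.4 kcal/mol: the two values count as about the same. In the remaining one, going from B3LYP-D3(BJ)/def2-SVP to M06-2X/def2-TZVP//B3LYP-D3(BJ)/def2-SVP, in electronic energy in the gas phase, raises the barrier, counted from the reactant at its lowest located minimum, by 3.0 kcal/mol.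

Where does the step lead? The path shows a reaction energy of -24.6 kcal/mol between the minima at the two ends of the path, in electronic energy at B3LYP-D3(BJ)/def2-SVP in the gas phase. The step has a reaction energy of -24.0 kcal/mol between the minima at the two ends of the path, in electronic energy at ωB97M-V/def2-TZVP//B3LYP-D3(BJ)/def2-SVP in the gas phase.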